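In `Fc1ccc([N:5]=[N+:3]=[N-:6])cc1` the 4-fluorophenyl ring sits directly on N5, and N6 is the bare terminal nitrogen of the azide. In `COC(=O)C[C:2]#[CH:1]` the ester-bearing methylene sits on C2, and C1 is the terminal alkyne carbon with its hydrogen. The reaction as drawn, `Fc1ccc([N:5]=[N+:3]=[N-:6])cc1.COC(=O)C[C:2]#[CH:1]>>COC(=O)C[c:2]1[n:5](-c2ccc(F)cc2)[n:3][n:6][cH:1]1`, joins N5 to C2 and N6 to C1. The product is a five-membered triazole ring with the aryl group and the ester side chain on neighbouring ring atoms. The other azide, `N#CC[N:5]=[N+:3]=[N-:6]`, changes one thing: a cyanomethyl group stands on N5 in place of the aryl ring. The alkyne stays as it was. The change therefore sits on an atom that gains a bond in the step.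

The forecaster reasoned that the aryl azide must bend away from conjugation and twist its ring, which would raise the distortion cost. It reasoned that the flat ring beside the ester-bearing methylene would stand in the way of the new N5-C2 bond. The forecaster expected the cyanomethyl group to polarize the azide with no conjugation to give up. That slim group should pay a small penalty at C2. The forecaster judged that the aryl azide should still have the better orbital interaction. The forecaster concluded that the cyanomethyl azide would reach the transition state somewhat more easily, and it guessed a size for that gap.

What follows is electronic energy at ωB97M-V/def2-TZVP on geometries from B3LYP-D3(BJ)/def2-SVP in the gas phase, with each barrier counted from the separated molecules, wherever nothing else is named. On the ranking of the two members, the blind forecast that the cyanomethyl member would have the lower barrier holds: the barrier in electronic energy above the separated molecules at ωB97M-V/def2-TZVP//B3LYP-D3(BJ)/def2-SVP in the gas phase for the cyanomethyl member, 15.7 kcal/mol, is lower than that for the 4-fluorophenyl member, 17.8 kcal/mol. The blind forecast of 1.5 kcal/mol for the gap by which the cyanomethyl member would lie below the other, both barriers taken in electronic energy above the separated molecules at ωB97M-V/def2-TZVP//B3LYP-D3(BJ)/def2-SVP in the gas phase, came out 0.6 kcal/mol too small, which counts as a hit. Set side by side, the barrier in electronic energy above the separated molecules at ωB97M-V/def2-TZVP//B3LYP-D3(BJ)/def2-SVP in the gas phase of the 4-fluorophenyl member lies 2.1 kcal/mol above that of the cyanomethyl member.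

By bond order is meant the Wiberg bond order in the IAO basis, by charge the IAO charge, at B3LYP-D3(BJ)/def2-SVP. The change stands on N5. The bond to ask about next is N5-C2, with N6-C1 beside it. Take the aryl member's two new bonds: N6-C1 at the transition state of the 4-fluorophenyl member, 2.08 Å, is shorter than N5-C2, 2.27 Å. In the other member, N6-C1 at the transition state of the cyanomethyl member, 2.12 Å, is shorter than N5-C2, 2.25 Å. Across the pair, the two members are about the same in the N5-C2 distance, the charge on N6, the charge on C2 and the charge on C1, all at the transition state. The contrast lies elsewhere: N6-C1 at the transition state of the cyanomethyl member, 2.12 Å, is longer than that bond at the transition state of the 4-fluorophenyl member, 2.08 Å. On the atom that carries the changed group, the charge on N5 at the transition state of the 4-fluorophenyl member, -0.20 e, is more positive than that at the transition state of the cyanomethyl member, -0.23 e. As for the place on the path, the transition state is early in both members.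

The step ends in the triazole, and there the reaction energy in electronic energy between the separate, relaxed molecules of the two sides at ωB97M-V/def2-TZVP//B3LYP-D3(BJ)/def2-SVP in the gas phase for the 4-fluorophenyl member, -73.6 kcal/mol, is higher than that for the cyanomethyl member, -78.2 kcal/mol. One look back at the barriers on the geometry's own footing: the barrier in electronic energy above the separated molecules at B3LYP-D3(BJ)/def2-SVP in the gas phase for the cyanomethyl member, 8.7 kcal/mol, is lower than that for the 4-fluorophenyl member, 10.9 kcal/mol.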